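Let us put the two partners on the board and read them as drawn. The isopropyl member is `CC(C)[CH:9]=[C:7]=O.CC(C)[CH:5]=[C:3]=O>>CC(C)[C@@H:9]1[C:7](=O)[C@@H:5](C(C)C)[C:3]1=O`, and the ethyl member is `CC[CH:9]=[C:7]=O.CC(C)[CH:5]=[C:3]=O>>CC[C@H:9]1[C:7](=O)[C@H:5](C(C)C)[C:3]1=O`. Each partner is a ketene, with a carbonyl carbon doubly bonded to a carbon that carries one alkyl group and one hydrogen. C3 and C7 are the carbonyl carbons, and C5 and C9 carry the alkyl groups. C5 bears an isopropyl group in both members. C9 bears an isopropyl group in one member and an ethyl group in the other, and that is the one change we make. C9 is itself a reacting atom. C9-C3 and C7-C5 are the two new bonds, while C9-C7 and C5-C3 drop to single bonds. The product is a four-membered ring with its two carbonyl groups across from each other.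

What should the change do? The forecaster reasoned that an ethyl group could turn its methyl away from the incoming partner. The forecaster argued that an isopropyl group branched at the carbon on C9 would have to point one methyl toward the forming bonds. That contact should raise the barrier of the isopropyl member. The forecaster judged the two groups nearly equivalent electronically. It expected a real gap between the members, with the ethyl member having the lower barrier.

Energies are given in electronic energy at ωB97M-V/def2-TZVP//B3LYP-D3(BJ)/def2-SVP in the gas phase, unless something else is named, and a barrier is counted from the separated molecules. The blind forecast that the ethyl member would have the lower barrier does not hold: the barrier in electronic energy above the separated molecules at ωB97M-V/def2-TZVP//B3LYP-D3(BJ)/def2-SVP in the gas phase for the isopropyl member, 16.7 kcal/mol, is lower than that for the ethyl member, 17.8 kcal/mol. The barrier in electronic energy above the separated molecules at ωB97M-V/def2-TZVP//B3LYP-D3(BJ)/def2-SVP in the gas phase of the ethyl member lies 1.1 kcal/mol above that of the isopropyl member. Now the size of the gap. The blind forecast of 1.2 kcal/mol for the gap by which the ethyl member would lie below the other, both barriers taken in electronic energy above the separated molecules at ωB97M-V/def2-TZVP//B3LYP-D3(BJ)/def2-SVP in the gas phase, came out 2.3 kcal/mol too large.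

Next we look at each member's transition state. The changed group stands on C9. The bond to ask about is then C9-C3, and its partner in the ring is C7-C5. In the optimised structures, C7-C5 at the transition state of the isopropyl member, 2.70 Å, is longer than C9-C3, 1.70 Å. Turning to the ethyl member, C7-C5 at the transition state of the ethyl member, 2.69 Å, is longer than C9-C3, 1.71 Å.

How far has each bond come? Bond orders are Wiberg bond orders in the IAO basis, at B3LYP-D3(BJ)/def2-SVP. At the transition state of the isopropyl member, C7-C5 is less advanced than C9-C3, and at the transition state of the ethyl member, C7-C5 is less advanced than C9-C3. Side by side, the two members are about the same in the C9-C3 distance, the C7-C5 distance, the share of its change in bond order that C9-C3 has made and the share of its change in bond order that C7-C5 has made, all at the transition state. Along the path, the transition state is central in both members.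

The step ends in the four-membered ring, and there the reaction energy in electronic energy between the separate, relaxed molecules of the two sides at ωB97M-V/def2-TZVP//B3LYP-D3(BJ)/def2-SVP in the gas phase for the isopropyl member, -30.4 kcal/mol, and that for the ethyl member, -30.0 kcal/mol, are about the same. A second pair of barriers goes on the board: the barrier in electronic energy above the separated molecules at B3LYP-D3(BJ)/def2-SVP in the gas phase for the isopropyl member, 12.8 kcal/mol, is lower than that for the ethyl member, 14.0 kcal/mol.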